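`CC[C:2](C)=[C:7]=O.CC(C)[CH:1]=[O:4]`

Four bonds change in this reaction: C2-C1 forms, C7-O4 forms, C2-C7 drops to a single bond and C1-O4 drops to a single bond. With labels on the reacting atoms, the reaction is written `CC[C:2](C)=[C:7]=O.CC(C)[CH:1]=[O:4]>>CC[C@:2]1(C)[C:7](=O)[O:4][C@H:1]1C(C)C`. One reactant is ethylmethylketene, `CC[C:2](C)=[C:7]=O`. Its end carbon, C2, bears an ethyl group and a methyl group and carries no hydrogen. C2 is doubly bonded to C7, and C7 is in turn doubly bonded to an oxygen that has no label. C7 carries no substituent, and its two double bonds are its only bonds. The other reactant is isobutyraldehyde, `CC(C)[CH:1]=[O:4]`. Its carbonyl carbon, C1, is doubly bonded to O4 and bears one hydrogen and an isopropyl group, attached through the branching carbon of that group. The ketene supplies the atoms C2 and C7, and the aldehyde supplies the atoms C1 and O4.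

The product is a beta-lactone, `CC[C@:2]1(C)[C:7](=O)[O:4][C@H:1]1C(C)C`. Its ring has four members, three carbons and one oxygen. Going round the ring, the atoms run C2, C7, O4, C1 and back to C2. C7 is the carbonyl carbon of the lactone: it keeps the unlabelled oxygen from the ketene as a double-bonded oxygen outside the ring, and it is also bonded to O4, the ring oxygen. C2 keeps its ethyl and methyl groups and, with C7 and C1 as its ring neighbours, is a quaternary carbon. C1 keeps its hydrogen and its isopropyl group and has O4 and C2 as its ring neighbours. The ethyl and methyl groups thus stand on the ring carbon next to the carbonyl carbon, and the isopropyl group stands on the ring carbon next to the ring oxygen. As drawn, the product has two stereocentres, C2 and C1, on adjacent ring atoms.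

A card of this reaction's class is counted over 32 reactions that we have computed ourselves, each with a path that joins its two ends; each is, as drawn, a [2+2] cycloaddition of a ketene with a carbonyl compound to a beta-lactone; all of them pair a disubstituted ketene with an aliphatic aldehyde, and vary in the second group, beside methyl, on the ketene's end carbon and in the group on the aldehyde's carbonyl carbon. The level is ωB97M-V/def2-TZVP//B3LYP-D3(BJ)/def2-SVP in the gas phase, the energies are electronic, and a barrier counts from the separated molecules. Eight of ten barriers of the card lie between 16.3 kcal/mol and 26.7 kcal/mol; the median is 22.8 kcal/mol. How far such an estimate carries, the members show: left out in turn and given the median of the others, they are missed by 3.5 kcal/mol on the mean; for 25% of them the estimate lies within two kcal/mol. This reaction's own estimate, made without it, is 22.8 kcal/mol. Calculated, the barrier is 25.1 kcal/mol. Among the card's barriers this one lies inside the span that holds eight of ten. The estimate came out 2.3 kcal/mol too low, a miss smaller than the card's mean error of 3.5 kcal/mol. At the saddle point, for C2-C1 the card's middle eight tenths run from 2.13 Å to 2.56 Å, the card's estimate is 2.35 Å, the calculated length 2.35 Å; for C7-O4 the card's middle eight tenths run from 1.66 Å to 2.14 Å, the card's estimate is 1.85 Å, the calculated length 1.83 Å. Judged by how far the bond changes have come, the transition state is early.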